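How high is the barrier for this proton relay, and how long are the changing bonds at its transition state?

Begin with what the forecaster had. It could see the structures as drawn and the bonds that change. It could see no energy, no length and no other number of the calculation. The step as drawn is `C1N(CCCC1)[C@@]12C[C@@H]([C@H]([C@H]([NH2+:5][C@@]([O-:7])(OC(C)(C)C)Oc3ccccc3)C2)[C@H](c2ccccc2)C1)c1ccccc1.c1c[nH:8][c:6](=[O:3])cc1>>c1c(cccc1)[C@H]1C[C@]2(C[C@H]([C@@H]1[C@H](c1ccccc1)C2)[NH:5][C@@]([OH:7])(OC(C)(C)C)Oc1ccccc1)N1CCCCC1.c1ccc[n:8][c:6]1[OH:3]`

The change drawn is a proton relay by way of 2-pyridone which converts a zwitterionic tetrahedral adduct into the neutral one.

Let us read the left side together. The central carbon carries a tert-butoxy group, a phenoxy group, O7 and N5. O7 bears a negative charge, and N5 bears a positive charge and holds H5. The pyridone holds H8 on N8, and O3 sits on C6. On the right, O7-H8 and H5-O3 have formed, and N5-H5 and N8-H8 have broken.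

Now follow the forecaster's thinking. The forecaster reasoned that in the gas phase the charge separation across the central carbon should be very costly. The forecaster expected neutralising it to release a lot of energy even after paying for what it mistook for the less favourable tautomer of the shuttle; in the gas phase the free hydroxypyridine is slightly more stable than the pyridone. The forecaster inferred its barrier from that driving force. The forecaster judged O7 to be the strongest base present and N8-H8 to be fairly acidic. It reasoned that H8 should move first. It expected N8-H8 to be stretched with H8 still somewhat closer to N8. The forecaster thought that H5 would lag until the pyridone had developed anionic character. It expected H5 and O3 to remain in a shortened weak contact at the saddle point.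

Now turn to the calculation. A neural network potential named OrbMol v2 provided both geometries and energies. Energies are gas-phase electronic energy, counted from the starting minimum; in that minimum the molecules form a single complex.

Take the energy of the step. The step as a whole has a reaction energy that comes to -2.4 kcal/mol from start to end of the path, where the products stay together as one complex. At this level, and from complex to complex, the step releases less energy than the forecaster expected. Next comes a barrier of 4.1 kcal/mol. The blind guess of 3.0 kcal/mol for the barrier lies 1.1 kcal/mol under the calculated value. A single conformer and arrangement of the partners was followed, and a lower one may exist.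

Then take the protons, one at a time, beginning with H8 and the bonds around it. The reactant has N8-H8 at 1.06 Å at the reactant end of the path and N5-H5 at 1.05 Å at the path's reactant end. The product has O7-H8 at 0.99 Å at the end of the path. The saddle point has O7-H8 at 1.16 Å at the transition state and N8-H8 at 1.34 Å at the saddle. The guess that H8 would still be closer to N8 did not hold. The forecast of 1.20 Å for N8-H8 is 0.14 Å shorter than the calculated value. Of the two bonds that break, N8-H8 in the transition structure, 1.34 Å, is longer than N5-H5, 1.09 Å.

Bond orders give a second view of the same picture. The bond orders are Wiberg values, taken from GFN2-xTB. The breaking bonds show N8-H8 with a bond order of 0.37 in the transition structure and N5-H5 with a bond order of 0.71. The new bonds show O7-H8 with a bond order of 0.49 and H5-O3 with a bond order of 0.17. The carbon-oxygen bond of the pyridone comes in with O3-C6 with a bond order of 1.39.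

Now take H5 and its new partner. The product has H5-O3 of length 1.00 Å in the path's last minimum. The saddle point has H5-O3 at 1.53 Å at the saddle. The guess of 1.45 Å for H5-O3 is 0.08 Å shorter than the calculated value. The potential imitates ωB97M-V in def2-TZVPD. One shift fitted to DFT on related steps lowered the energy of the saddle point by three tenths of a kcal/mol. The electronic energies contain no zero-point energy, and a hydrogen moves in this step.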